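`CC(C)c1ccc([C:9]2=[CH:5][C:1](=[O:6])[C:4](=[O:8])[O:2]2)cc1`

Next to the reacting atoms sits an aryl group, a phenyl ring with an isopropyl group para to its point of attachment at C9; C5 carries a hydrogen, and C1 and C4 each carry a carbonyl oxygen, O6 and O8. The step as drawn is `CC(C)c1ccc([C:9]2=[CH:5][C:1](=[O:6])[C:4](=[O:8])[O:2]2)cc1>>CC(C)c1ccc([C:9]([CH:5]=[C:1]=[O:6])=[O:2])cc1.[C-:4]#[O+:8]`. The step drawn here, read from left to right, is a loss of carbon monoxide from a furan-2,3-dione to an alpha-oxoketene. The reactant holds a five-membered ring of four carbons and one oxygen, in the order O2, C9, C5, C1, C4, with a double bond between C9 and C5. Two bonds break, O2-C4 and C4-C1, and these are the two ring bonds at C4. C4 and O8 make up the carbon monoxide on the right, where C4-O8 is drawn triple, with a formal negative charge on C4 and a formal positive charge on O8. In the open chain of the other product, O2-C9 rises to a double bond and C9 becomes a ketone carbon bearing the aryl group. C5-C9 drops to a single bond, and C1-C5 rises to a double bond. C5 stands between the ketone carbon C9 and the ketene carbon C1, and C1 is bonded to C5 and O6 by two double bonds. Every structure stays as optimised in the gas phase; a solvent model changes the energy alone; the level is B3LYP-D3(BJ)/def2-SVP throughout, and the kind of energy is electronic; barriers are heights above the reactant at its lowest located minimum. This step's barrier is 28.8 kcal/mol in the gas phase and 32.3 kcal/mol in a conductor-like polarizable continuum model of acetonitrile; the shift with the change of medium is +3.5 kcal/mol. Across the 368 steps counted in this class, the same change of medium shifts the barrier by +3.1 kcal/mol in the median, and by +1.8 kcal/mol to +3.7 kcal/mol in eight of ten; this step is one of the counted; it lies within that span. With a further step of the class in view, add 3.1 kcal/mol to its barrier in the gas phase to estimate the one in the conductor-like model of acetonitrile; that estimate has a margin of 1.3 kcal/mol (so far does the span reach from its median); the margin tells how well the one medium's barrier can stand in for the other's, nothing on the continuum model's accuracy. Carried out on this step, the rule gives 28.8 kcal/mol plus 3.1 kcal/mol, that is 31.9 kcal/mol; computed in the conductor-like model of acetonitrile, the barrier is 32.3 kcal/mol; the two lie 0.4 kcal/mol apart, inside the margin; the barrier in the gas phase, left as it is, lies 3.5 kcal/mol from the value computed in the conductor-like model of acetonitrile.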